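How far does the barrier of this step differ from one level of theory to another?

Begin with the ring of atoms in which the bonds change, and read it off the reaction as drawn: `C/[N:8]=[N+:1](\C)[N-:5]C1CC1.C[CH:7]=[CH2:9]>>C[N:8]1[N:1](C)[N:5](C2CC2)[CH2:9][C@H:7]1C`. At the saddle point the reacting atoms N8, N1, N5, C9 and C7 form a ring of five atoms, and the shape of this transition state is endo. As drawn, from left to right, this step is a 1,3-dipolar cycloaddition of an azimine to an alkene.

Now walk round the labels. The azimine carries a methyl group on N8, a methyl group on N1 and a cyclopropyl group on N5, with the formal positive charge on N1 and the formal negative charge on N5. The alkene carries its methyl group on C7, and C9 is the methylene end. Two bonds form: N8-C7 and N5-C9. N8-N1 drops to a single bond, and C7-C9 drops to a single bond. The product has no formal charges, and its five-membered ring is closed.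

The saddle point and the minima on both sides were optimised at B3LYP-D3(BJ)/def2-SVP, and every other level is a single point on those geometries. What does each of the other levels do to the barrier of this one saddle point? And how high is the barrier at each of them? Here the level is B3LYP-D3(BJ)/def2-SVP in the gas phase, energies are told in electronic energy and a barrier is measured from the separated molecules, save where something else is named.

Take the shifts one by one. For the change of basis set alone, going from B3LYP-D3(BJ)/def2-SVP to B3LYP-D3(BJ)/def2-TZVP//B3LYP-D3(BJ)/def2-SVP, in electronic energy in the gas phase, raises the barrier, counted from the separated molecules, by 5.1 kcal/mol. With functional and basis set both changed, going from B3LYP-D3(BJ)/def2-SVP to M06-2X/6-311+G(d,p)//B3LYP-D3(BJ)/def2-SVP, in electronic energy in the gas phase, raises the barrier, counted from the separated molecules, by 2.6 kcal/mol. The last single point changes both as well, and going from B3LYP-D3(BJ)/def2-SVP to ωB97X-D/6-311+G(d,p)//B3LYP-D3(BJ)/def2-SVP, in electronic energy in the gas phase, raises the barrier, counted from the separated molecules, by 4.6 kcal/mol.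

Now the barriers themselves, in the same order. The reference value for the step is a 6.8 kcal/mol barrier at B3LYP-D3(BJ)/def2-SVP in the gas phase, in electronic energy, above the separated molecules. For the change of basis set alone, the calculation finds an 11.9 kcal/mol barrier at B3LYP-D3(BJ)/def2-TZVP//B3LYP-D3(BJ)/def2-SVP in the gas phase, in electronic energy, above the separated molecules. Next stands a 9.4 kcal/mol barrier at M06-2X/6-311+G(d,p)//B3LYP-D3(BJ)/def2-SVP in the gas phase, in electronic energy, above the separated molecules. The last single point brings an 11.4 kcal/mol barrier at ωB97X-D/6-311+G(d,p)//B3LYP-D3(BJ)/def2-SVP in the gas phase, in electronic energy, above the separated molecules.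

What remains is the other end of the path, the product against the starting molecules, again in the same order. The reference value for the whole reaction is a reaction energy of -46.9 kcal/mol at B3LYP-D3(BJ)/def2-SVP in the gas phase, in electronic energy, between the separate, relaxed molecules of the two sides. The change of basis set alone brings a reaction energy of -37.9 kcal/mol at B3LYP-D3(BJ)/def2-TZVP//B3LYP-D3(BJ)/def2-SVP in the gas phase, in electronic energy, between the separate, relaxed molecules of the two sides. After it comes a reaction energy of -51.9 kcal/mol at M06-2X/6-311+G(d,p)//B3LYP-D3(BJ)/def2-SVP in the gas phase, in electronic energy, between the separate, relaxed molecules of the two sides. The last single point brings a reaction energy of -50.5 kcal/mol at ωB97X-D/6-311+G(d,p)//B3LYP-D3(BJ)/def2-SVP in the gas phase, in electronic energy, between the separate, relaxed molecules of the two sides.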